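Here is the step, with the bonds that change in `C[CH:7](O)[NH:1][CH:9](O)[CH2:8]C>>C/[C:7](O)=[NH+:1]\[CH-:9]O.C[CH3:8]`: C8-H7 forms, C9-C8 and C7-H7 break, and C7-N1 rises to a double bond. What do you see on the reactant side? C7 carries a methyl group, a hydroxyl group and H7; C9 carries a hydroxyl group and an ethyl group joined through C8; N1 links the two carbons. And on the product side? You see two molecules: ethane, with the former H7 now on C8, and a fragment with a positive formal charge on N1 and a negative formal charge on C9. So H7 travels from C7 to C8, and C8 parts from C9.

The saddle point of this step and the minima on both sides were optimised at B3LYP-D3(BJ)/def2-SVP, and each other level here is a single point on those geometries. Two questions are open. How high is the barrier at the geometry's own level? And how far does the number differ at the other levels?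

One convention applies from here on: the level is B3LYP-D3(BJ)/def2-SVP in the gas phase and the energies are given in electronic energy, unless something else is named; a barrier is counted from the minimum at the reactant end of the path. For this step the calculation finds a barrier of 77.3 kcal/mol in electronic energy above the minimum at the reactant end of the path at B3LYP-D3(BJ)/def2-SVP in the gas phase. Keep the geometries, and the next single point brings a barrier of 77.2 kcal/mol in electronic energy above the minimum at the reactant end of the path at B3LYP/def2-SVP//B3LYP-D3(BJ)/def2-SVP in the gas phase. The other single point brings a barrier of 87.8 kcal/mol in electronic energy above the minimum at the reactant end of the path at ωB97M-V/def2-TZVP//B3LYP-D3(BJ)/def2-SVP in the gas phase.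

What about the product end of the path? The step comes with a reaction energy in electronic energy between the minima at the two ends of the path at B3LYP-D3(BJ)/def2-SVP in the gas phase that comes to 48.4 kcal/mol. The next single point yields a reaction energy in electronic energy between the minima at the two ends of the path at B3LYP/def2-SVP//B3LYP-D3(BJ)/def2-SVP in the gas phase that comes to 46.2 kcal/mol. The other single point yields a reaction energy in electronic energy between the minima at the two ends of the path at ωB97M-V/def2-TZVP//B3LYP-D3(BJ)/def2-SVP in the gas phase that comes to 58.4 kcal/mol.

Now return to the barrier and take the shifts against the geometry's own level, in the same order. Going from B3LYP-D3(BJ)/def2-SVP to B3LYP/def2-SVP//B3LYP-D3(BJ)/def2-SVP, in electronic energy in the gas phase, moves the barrier, counted from the minimum at the reactant end of the path, by 0.1 kcal/mol, which counts as about the same. Then, going from B3LYP-D3(BJ)/def2-SVP to ωB97M-V/def2-TZVP//B3LYP-D3(BJ)/def2-SVP, in electronic energy in the gas phase, raises the barrier, counted from the minimum at the reactant end of the path, by 10.5 kcal/mol.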